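How high is the barrier for this addition, `C[C:1]#[N+:9][CH2-:8].c1csc([C:7]#[CH:5])c1>>C[C:1]1=[N:9][CH2:8][CH:5]=[C:7]1c1cccs1`, and what does its transition state look like?

The forecaster pictured a dipole with a carbanionic end at C8 and an electrophilic end at C1, reaching across the triple bond of the alkyne. Let us put names on that drawing before going further. The step drawn here, read from left to right, is a 1,3-dipolar cycloaddition of a nitrile ylide to an alkyne. Partner A is `[CH2-:8][N+:9]#[C:1]C`, which bears C1, C8 and N9, and partner B is `[CH:5]#[C:7]c1cccs1`, which bears C5 and C7. Two bonds form, C1-C7 and C8-C5. The product, `C[C:1]1=[N:9][CH2:8][CH:5]=[C:7]1c1cccs1`, carries a five-membered ring. In that drawing C7 bears the thiophene ring, C5 bears a hydrogen and C1 bears the methyl group.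

Now follow the reasoning from there, one step at a time. The forecaster reasoned that the thiophene ring could delocalize negative charge developing at C7. It reasoned that C8 would reach for the unsubstituted carbon C5, while C1 would approach C7 from a distance. At the transition state C8-C5 should be the advanced contact, and C1-C7 should still be long. The forecaster judged the dipole highly reactive and the addition strongly exothermic. It concluded that the barrier above the complex of the two partners should be easy to cross. It concluded as well that the transition state should come early, with modest bond formation.

Keep that reasoning in mind while we turn to the calculation. Begin with the frontier orbitals of the separate partners. Partner A has the HOMO of partner A at -5.3 eV at B3LYP-D3(BJ)/def2-SVP, and partner B has the LUMO of partner B at -1.3 eV at B3LYP-D3(BJ)/def2-SVP. The gap from the HOMO of partner B to the LUMO of partner A at B3LYP-D3(BJ)/def2-SVP, 6.1 eV, is larger than the gap from the HOMO of partner A to the LUMO of partner B at B3LYP-D3(BJ)/def2-SVP, 4.1 eV.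

You asked about height, and the energies come next. One convention applies to all of them: the level is ωB97M-V/def2-TZVP//B3LYP-D3(BJ)/def2-SVP in the gas phase, the energies are given in electronic energy and a barrier is counted from the complex of the two partners, unless something else is named. The step as drawn comes with a reaction energy of -94.0 kcal/mol at ωB97M-V/def2-TZVP//B3LYP-D3(BJ)/def2-SVP in the gas phase, in electronic energy, between the minima at the two ends of the path. For the climb you asked about, the calculation gives a 9.7 kcal/mol barrier at ωB97M-V/def2-TZVP//B3LYP-D3(BJ)/def2-SVP in the gas phase, in electronic energy, above the complex of the two partners. The blind forecast of 7.0 kcal/mol for the barrier in electronic energy above the complex of the two partners at ωB97M-V/def2-TZVP//B3LYP-D3(BJ)/def2-SVP in the gas phase turned out 2.7 kcal/mol too low.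

Now for the shape, and distances are the plainest place to start. The finished ring has a C1-C7 distance of 1.50 Å at the product end of the path and a C8-C5 distance of 1.50 Å. Set against those, the optimised structure has a C1-C7 distance of 2.51 Å at the transition state. The forecast of 2.65 Å for C1-C7 turned out 0.14 Å too long, which counts as a hit. The other new bond stands at a C8-C5 distance of 2.47 Å. The forecast of 2.25 Å for C8-C5 turned out 0.22 Å too short.

One more measure helps with the look of the structure, so let me define it. Bond orders are Wiberg bond orders in the IAO basis and charges are IAO charges, at B3LYP-D3(BJ)/def2-SVP. The two new bonds appear with C1-C7 with a bond order of 0.16 at the transition state and C8-C5 with a bond order of 0.22. Beside them stand C7-C5 with a bond order of 2.58 and C8-N9 with a bond order of 1.42. Expressed as progress, C1-C7 stands at 14% of its change in bond order, and C8-C5 stands at 21% of its change in bond order. The two forming bonds have made 17% of their change in bond order on average, and along the path the bonds change in one stage. The blind forecast that the transition state would be early holds: the transition state is early.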